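Student: How close can one get to the saddle point of this ring splitting from the drawn structures alone, and what does the calculation say?

Begin with what the forecaster could see, and what it could see nothing of. It had the structures, the list of bonds that change, the method and the medium. It had no energy, no length and no bond order. The reactant `[H]/N=[C:7]1\[C:4](=C)[C:9](=O)[NH:2]1` is a ring of four atoms: N2, C7, C4 and C9. C7 carries an exocyclic imine nitrogen, C4 an exocyclic methylene group, C9 a carbonyl oxygen, and N2 a hydrogen. The whole step is `[H]/N=[C:7]1\[C:4](=C)[C:9](=O)[NH:2]1>>C=[C:4]=[C:9]=O.N=[C:7]=[NH:2]`. Two ring bonds are given up: C7-C4 breaks and N2-C9 breaks. What remains are two fragments, `C=[C:4]=[C:9]=O` with C4 and C9, and `N=[C:7]=[NH:2]` with C7 and N2.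

From there the forecaster reasoned about the two breaking bonds one at a time. It thought that the lone pair on N2 is shared with the carbonyl group at C9, and that N2 is also tied into an amidine with C7. To the forecaster, N2-C9 should therefore be reinforced and reluctant to stretch. The forecaster judged C7-C4 to be the weaker link, since it joins two trigonal carbons whose exocyclic double bonds could flow into the growing cumulated systems. It expected C7-C4 to be strongly stretched at the saddle point, and it expected N2-C9 to be stretched to a smaller degree. On the energy, the forecaster argued that two single bonds are paid for while the two products would not stabilise each other, and it concluded that the climb should be high. On the look of the saddle point, the forecaster pictured one bond largely gone and the other only partly so, with fragments that would not yet be linear. It guessed a central transition state for that reason.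

Now the calculation, starting with geometry. The reacting atoms form a ring of four atoms at the saddle point, and the optimised structure has a single imaginary frequency of 540i cm-1. Take the carbon-carbon bond of the ring: the path begins with a C7-C4 distance of 1.51 Å at the reactant end of the path, and the saddle point shows a C7-C4 distance of 2.39 Å at the transition state. The forecast of 2.15 Å for C7-C4 was 0.24 Å too short. The nitrogen-carbon bond starts from an N2-C9 distance of 1.41 Å at the reactant end of the path and reaches an N2-C9 distance of 1.77 Å at the transition state. On this second length, the forecast of 1.85 Å for N2-C9 was 0.08 Å too long, which counts as a hit.

Lengths tell only part of how far a bond has come, and bond orders tell the rest. A word on definitions: the charges are IAO charges and the bond orders are of Wiberg's kind, in the IAO basis, at B3LYP-D3(BJ)/def2-SVP. In these terms, C7-C4 stands at 82% of its change in bond order at the transition state, and N2-C9 stands at 53% of its change in bond order. The two ring bonds that stay are also affected: the computed structure has C9-C4 with a bond order of 1.39 and N2-C7 with a bond order of 1.56. For the breaking pair as a whole, on average the two breaking bonds stand at 67% of their change in bond order. As to where on the path the saddle point lies, the blind forecast that the transition state would be central does not hold: the transition state is late.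

Last comes the energy, and its convention has to be fixed beforehand: energies are given in electronic energy at M06-2X/def2-TZVP//B3LYP-D3(BJ)/def2-SVP in the gas phase, unless something else is named, and a barrier is counted from the minimum at the reactant end of the path. The two ends of the path are separated by a reaction energy of 44.6 kcal/mol in electronic energy between the minima at the two ends of the path at M06-2X/def2-TZVP//B3LYP-D3(BJ)/def2-SVP in the gas phase. The climb to the saddle point comes out as a barrier of 71.0 kcal/mol in electronic energy above the minimum at the reactant end of the path at M06-2X/def2-TZVP//B3LYP-D3(BJ)/def2-SVP in the gas phase. Set against that number, the blind forecast of 42.0 kcal/mol for the barrier in electronic energy above the minimum at the reactant end of the path at M06-2X/def2-TZVP//B3LYP-D3(BJ)/def2-SVP in the gas phase was 29.0 kcal/mol too low.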